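The forecaster thought at once of a saturated carbon-hydrogen bond adding across a triple bond. I start where it started, with `[N:4]#[C:2][C@H](N)C1C[CH2:8]1` going to `[H]/[N:4]=[C:2]1\[C@H:8]2C[C@H]2[C@H]1N`. Let me lay the atoms out. C8 is a cyclopropane carbon and carries H8. C2 is the carbon of the cyano group and N4 is its nitrogen. In the product C8 is joined to C2, and the former H8 sits on N4. Three bonds change as drawn. C2-C8 forms. N4-H8 forms. C8-H8 breaks. The cyano group ends as an imine. The reacting atoms C2, N4, H8 and C8 close a ring of four atoms at the transition state. The new bond also closes a four-membered carbon ring fused to the cyclopropane.

Now the forecaster's reasoning, step by step. The forecaster argued that a four-centred hydrogen transfer is geometrically poor. It reasoned that the hydrogen would have to travel on a line bent away from both bond axes. The forecaster judged the cyclopropane carbon-hydrogen bond and the triple bond to be strong ones. It reasoned that no pi system next to C8 could help the transfer. The barrier should therefore be a high one, in the forecaster's view. The forecaster pictured the fused bicyclic imine as costly to build. It expected the transition state to look like that product. The new carbon-carbon bond should then already be fairly short. The hydrogen should already be on its way to nitrogen, the forecaster thought. It expected a late transition state.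

I turn to the geometry. I ask where the three bonds stand at the saddle point. The calculation gives C2-C8 at 2.02 Å and N4-H8 at 1.31 Å and C8-H8 at 1.72 Å at the transition state. For scale I need the ends of the path. The starting bond to hydrogen shows C8-H8 measuring 1.09 Å at the reactant end of the path. The finished bonds show C2-C8 measuring 1.50 Å at the product end of the path and N4-H8 measuring 1.03 Å.

Next question: how far has each bond changed? A convention is needed, and here it is: the charges are IAO charges and the bond orders are of Wiberg's kind, in the IAO basis, at B3LYP-D3(BJ)/def2-SVP. The calculation finds that C8-H8 has made 84% of its change in bond order at the transition state. For the carbon-carbon bond, C2-C8 has made 33% of its change in bond order. For the bond to nitrogen, N4-H8 has made 34% of its change in bond order. As an average, the three forming and breaking bonds have made 50% of their change in bond order on average. On the sequence, along the path C8-H8 changes before C2-C8. And along the path the bonds change in one stage.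

What does the hydrogen look like while it is between its two partners? The calculation gives a charge of 0.14 e on H8 at the reactant end of the path, and then a charge of 0.37 e on H8 at the transition state. Its old partner carries a charge of -0.38 e on C8.

Now the energy. I fix the convention: unless something else is named, an energy here is an electronic energy at ωB97M-V/def2-TZVP on geometries from B3LYP-D3(BJ)/def2-SVP in the gas phase, and a barrier is counted from the minimum at the reactant end of the path. The calculation gives a 103.1 kcal/mol barrier in electronic energy above the minimum at the reactant end of the path at ωB97M-V/def2-TZVP//B3LYP-D3(BJ)/def2-SVP in the gas phase. Across the whole step it gives a reaction energy of 18.8 kcal/mol in electronic energy between the minima at the two ends of the path at ωB97M-V/def2-TZVP//B3LYP-D3(BJ)/def2-SVP in the gas phase.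

I go through the items one at a time. On the carbon-carbon distance: the blind forecast of 2.05 Å for C2-C8 at the transition state came out 0.03 Å too long, which counts as a hit. On the distance from nitrogen to hydrogen: the forecast of 1.35 Å for N4-H8 came out 0.04 Å too long, which counts as a hit. On the position of the saddle point: the blind forecast that the transition state would be late does not hold: the transition state is central. On the barrier: the blind forecast of 75.0 kcal/mol for the barrier in electronic energy above the minimum at the reactant end of the path at ωB97M-V/def2-TZVP//B3LYP-D3(BJ)/def2-SVP in the gas phase came out 28.1 kcal/mol too low.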